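`FC(F)(F)[C:7]1=[C:4](Br)[C@@H:2]2CC[C@H:1]1[C:6]2=[O:9]>>[O+:9]#[C-:6].FC(F)(F)[C:7]1=[CH:1]CC[CH:2]=[C:4]1Br`

`FC(F)(F)[C:7]1=[C:4](c2ccc(Cl)cc2)[C@H:2]2CC[C@@H:1]1[C:6]2=[O:9]>>[O+:9]#[C-:6].FC(F)(F)[C:7]1=[CH:1]CC[CH:2]=[C:4]1c1ccc(Cl)cc1`

Each of the two reactions drawn here, read from left to right, is a cheletropic loss of carbon monoxide from a cyclic ketone to a diene.

The single change: the bromo member carries a bromine atom on C4, and the 4-chlorophenyl member carries a 4-chlorophenyl ring on that same carbon. Everything else in the two reactants is drawn alike, except that their skeletons are drawn as mirror images; the hand is arbitrary and does not affect the barriers, so these notes cover both. Each reactant is a bicyclic ketone: a six-membered carbocycle with a one-carbon carbonyl bridge across it. C6 is the carbonyl carbon, O9 is its oxygen, and C6 is bonded to the two bridgehead carbons, C1 and C2. Two other links join the bridgeheads: a chain of two methylene carbons, and the alkene unit, with C7 bonded to C1 and C4 bonded to C2. C7 bears a trifluoromethyl group in both members.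

Two bonds break, C2-C6 and C1-C6, and no bond forms between atoms that were apart. C2-C4 rises to a double bond, C7-C1 rises to a double bond, C4-C7 drops to a single bond, and C6-O9 goes from double as drawn to triple as drawn. The varied group therefore sits on C4, an atom of the alkene unit, directly next to C2, one of the two carbons that lose a bond to C6. The products are carbon monoxide, made of C6 and O9, and a cyclohexadiene with the double bonds C7-C1 and C2-C4, keeping the trifluoromethyl group on C7 and the varied group on C4.

Every barrier below is an electronic energy in the gas phase; each structure is the one optimised at B3LYP-D3(BJ)/def2-SVP, whatever the level of its energy; the two barriers have the same kind of zero: the reactant at its lowest located minimum; which barrier is the lower is said only for gaps over 1.0 kcal/mol. At B3LYP-D3(BJ)/def2-SVP one finds a barrier of 34.8 kcal/mol for the bromo member and of 36.3 kcal/mol for the 4-chlorophenyl member; the bromo member's is the lower by 1.5 kcal/mol. At ωB97M-V/def2-TZVP the barrier is 37.3 kcal/mol for the bromo member and 38.9 kcal/mol for the 4-chlorophenyl member: the two lie 1.6 kcal/mol apart, and the bromo member has the lower barrier. The bromo member's barrier moves by +2.5 kcal/mol from B3LYP-D3(BJ)/def2-SVP to ωB97M-V/def2-TZVP, the 4-chlorophenyl member's by +2.6 kcal/mol; the gap between the two, counted as the 4-chlorophenyl member's barrier less the bromo member's, changes from +1.5 kcal/mol to +1.6 kcal/mol, by 0.1 kcal/mol. For the 320 pairs counted in this class, which 264 reactions make up, the same change of level moves a barrier by 2.5 kcal/mol in the median and a pair's gap by 0.4 kcal/mol, sizes without sign; eight of ten gaps move by 0.8 kcal/mol or less; of the 131 pairs whose gap is called at B3LYP-D3(BJ)/def2-SVP, the order at ωB97M-V/def2-TZVP is the same in 107, the reverse in none and too close to call in 24; this pair is among those counted. If a further pair of this class is in question, the gap at B3LYP-D3(BJ)/def2-SVP stands for the gap at ωB97M-V/def2-TZVP, give or take 0.8 kcal/mol in eight cases of ten; against a gap's 0.4 kcal/mol, a barrier's own median move is 2.5 kcal/mol: twice as much or more; the 0.8 kcal/mol comes from the spread of the gaps' moves and says nothing of the error of either level. Here the gap moves by 0.1 kcal/mol, which is within the allowance of 0.8 kcal/mol; the bromo member has the lower barrier at B3LYP-D3(BJ)/def2-SVP and at ωB97M-V/def2-TZVP alike: the order holds.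

How often such an estimate holds was counted on some computed cases of the class; for further cases it may hold less often.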